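Begin at the reactant end of the path, before any bond has started to change. You are looking at this step: `CN(C)C(=O)[C:9]1=[CH:5][CH2:1][O:6][C:3](=O)[CH2:7]1>>CN(C)C(=O)[C:9]([CH:5]=[CH2:1])=[CH2:7].O=[C:3]=[O:6]`. The step drawn here, read from left to right, is a retro-hetero-Diels-Alder loss of carbon dioxide from a 3,6-dihydro-2-pyranone to a diene.

What is the molecule on the left? `CN(C)C(=O)[C:9]1=[CH:5][CH2:1][O:6][C:3](=O)[CH2:7]1` holds a ring of six atoms. Walk round it and you meet C9, C5, C1, O6, C3 and C7, and then you are back at C9. O6 is the ring oxygen and C3 is the carbonyl carbon bonded to it, so the ring is a cyclic ester. C9 and C5 share the one carbon-carbon double bond of the ring.

What sits on the reacting atoms? C9 carries the dimethylamide group, joined through that group's carbonyl carbon. C5 carries one hydrogen. C1 is a methylene group standing between C5 and O6, and C7 is a methylene group standing between C9 and C3. C3 carries its carbonyl oxygen as well as O6 and C7. So the dimethylamide group stands on the ring carbon that is bonded to both C7 and C5, and the ring bears no other substituent.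

Which bonds go? Two bonds break and none forms. C7-C3 breaks, and C1-O6 breaks. Those two bonds flank O6-C3, so one piece of the ring comes away: C3 with O6 and the carbonyl oxygen. What does that piece become? O6-C3 rises to a double bond, and the piece leaves as carbon dioxide, `O=C=O`.

And what remains? A chain of four carbons runs C7, C9, C5, C1. C7-C9 rises to a double bond. C5-C1 rises to a double bond. C9-C5 drops to a single bond. The chain is the diene `[CH2:1]=[CH:5][C:9](=[CH2:7])C(=O)N(C)C`, with a methylene group at each of its two ends, C7 and C1. The dimethylamide group stays on C9, now an inner carbon of the diene, and C5 keeps its hydrogen. No hydrogen moves anywhere in the step: C1 and C7 are methylene carbons on both sides of the arrow.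

Energies are electronic, at B3LYP-D3(BJ)/def2-SVP in the gas phase, counted from the minimum at the reactant end of the path; how far a bond has come means the share made of its change in Wiberg bond order between the path's two ends. The step has a barrier of 37.9 kcal/mol and a reaction energy of +0.8 kcal/mol. At the saddle point C7-C3 measures 1.74 Å (bond order 0.64) and C1-O6 measures 2.22 Å (bond order 0.27). The 409 steps of its class, computed alike, have a median of 53% for how far the two breaking bonds have come at the saddle point, and eight of ten lie between 50% and 56%; here it is 52% on the mean: this step lies inside that span. Halved at the median of their reaction energies, -0.4 kcal/mol, these steps show a median of 53% at the saddle points of the half with the lower reaction energies and of 54% in the other half: within a point of each other: in this class the two halves do not part; this step is of the half with the higher reaction energies. Over 87 classes computed alike the classes' saddle points lie at a median of 27% in the most downhill third of the classes, by their median reaction energies (-107.9 kcal/mol to -31.5 kcal/mol), of 39% in the middle third and of 51% in the third at the uphill end (-9.5 kcal/mol to +39.7 kcal/mol); this step's class, at -0.4 kcal/mol, stands in the last third; for related steps textbooks know this direction, the more downhill the earlier the saddle point, as the Hammond postulate. Over the steps of this step's class the bond in C7-C3's place is the further along at the saddle point in 0 of every 100, the one in C1-O6's place in 100; in 0 the two are level or no call can be made; in this step C1-O6 is the further along. Eight of ten or more of the steps of this step's class keep within 3 points of its median; allow for as much on a next step of the class.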